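I begin with what the forecaster could see. It had the two reactants, `C#[C:2][CH2:4][OH:1]` and `CC(C)[C:5](C)=[O:8]`. It had the two products, `[O:1]=[CH2:4]` and `C#[C:2][C:5](C)(C(C)C)[OH:8]`. It had the list of bonds that change. It had no length, no bond order and no energy from any calculation.

I read the drawings myself. In the reactants C2 is bonded to C4, and H1 sits on O1. In the products C2 is bonded to C5, and the former H1 sits on O8. C5-C2 forms. O8-H1 forms. C4-C2 breaks. O1-H1 breaks. C4-O1 rises to a double bond. C5-O8 drops to a single bond. The reacting atoms O1, H1, O8, C5, C2 and C4 form a ring of six atoms at the transition state.

Now the forecaster's reasoning, step by step. The forecaster reasoned that C2 is the one atom that gives up C4 and takes on C5. It would therefore have to bridge two carbons at once. The forecaster saw no allylic shift that could ease this, and it judged the arrangement expensive. The forecaster thought that the alkyne carbon might help somewhat by tolerating acetylide-like character. With no catalyst at hand, it expected a high barrier all the same.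

On the hydrogen, the forecaster reasoned that proton transfer should help to activate the ketone. H1 was expected to sit roughly in the middle between the two oxygens, perhaps a little toward O8. That gave its guess for O1-H1.

On the carbons, the forecaster thought that the carbon transfer would be the costly part. It pictured C2 between C4 and C5 at long distances. The substituents on C5 should keep the forming bond long, in the forecaster's view. That gave its guess for C5-C2.

On the look of the transition state, the forecaster argued that the exchange is nearly symmetric, an alcohol and a carbonyl giving a carbonyl and an alcohol. It expected both bond changes to be about evenly divided between the two sides. Its guess was a central transition state.

The RGD1 data set gives the saddle point and the energies: electronic energies at B3LYP-D3/TZVP in the gas phase, each side as the set optimised it, each molecule on its own. Ours, on the set's geometries, are the bond orders (Wiberg, IAO basis) and the IAO charges, at B3LYP-D3(BJ)/def2-SVP. The set assigned the saddle point to this reaction with a trained classifier, and it reports no path followed from it at a DFT level.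

I take the geometry before anything else. At the new carbon-carbon bond, the optimised saddle point has C5-C2 measuring 1.81 Å at the transition state. On that distance: the forecast of 2.10 Å for C5-C2 was 0.29 Å too long. The other carbon-carbon bond comes next, and the same structure shows C4-C2 measuring 1.71 Å. C2 is thus bridged by these two distances.

Now the hydrogen. The saddle point has O1-H1 measuring 1.26 Å and O8-H1 measuring 1.13 Å. The forecast of 1.25 Å for O1-H1 was 0.01 Å too short, which counts as a hit.

How far has each bond come? I go through them by bond order. For the two forming bonds: C5-C2 stands at 59% of its change in bond order, and O8-H1 stands at 58% of its change in bond order. For the two breaking bonds: O1-H1 stands at 57% of its change in bond order, and C4-C2 stands at 33% of its change in bond order. I set the two carbon-carbon bonds side by side: at the transition state, C4-C2 is less advanced than C5-C2. The two carbonyl bonds are worth a look too, and I find C4-O1 with a bond order of 1.26 at the transition state and C5-O8 with a bond order of 1.23. Over the whole ring, on average the four forming and breaking bonds stand at 52% of their change in bond order. The calculation also yields a synchronicity of 0.88 at the transition state. As to where the saddle point stands between the two sides, the blind forecast that the transition state would be central holds: the transition state is central.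

Energies come at the end. Between the two sides the data set has a reaction energy that comes to 8.0 kcal/mol. For the way back there is a 34.6 kcal/mol reverse barrier above the separate products. In the forward direction the computed climb is a 42.5 kcal/mol barrier above the separate reactants. Against this number, the blind forecast of 60.0 kcal/mol for the barrier was 17.5 kcal/mol too high.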